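`CC(C)CCO[C@H]1O[C@H](COC(=O)C(C)(C)C)[C:3](=[O:1])[C@@H]2O[C@H]12.[IrH+:4]<-1<-2<-3<-4<-5([N:2](S(C)(=O)=O)CC[NH2:6]5)<-[c]5([c]1(C)[c-]4([c]3([c]52C)C)C)C`

The organic partner is a sugar-type ketone: C3 carries O1 and sits in a six-membered ring with one ring oxygen, fused to an epoxide, with a pivalate ester on the side arm and an isopentyl ether on the acetal carbon. The step reads `CC(C)CCO[C@H]1O[C@H](COC(=O)C(C)(C)C)[C:3](=[O:1])[C@@H]2O[C@H]12.[IrH+:4]<-1<-2<-3<-4<-5([N:2](S(C)(=O)=O)CC[NH2:6]5)<-[c]5([c]1(C)[c-]4([c]3([c]52C)C)C)C>>CC(C)CCO[C@H]1O[C@H](COC(=O)C(C)(C)C)[C@H:3]([OH:1])[C@@H]2O[C@H]12.[Ir+:4]<-1<-2<-3<-45([N:2](CC[NH:6]5)S(C)(=O)=O)<-[c]5(C)[c]1([c-]4(C)[c]3([c]25C)C)C`. What happens here is the reduction of a carbonyl group by an iridium hydride and the amine bound beside it. Ir4 carries H4 directly, and H6 sits on N6, itself bonded to Ir4. The ligands of Ir4 at the start include pentamethylcyclopentadienyl and a mesylated ethylenediamine. The charges drawn on the metal and on its ring cancel, and the complex is neutral. A neural network potential named OrbMol v2 supplied energies and coordinates. At the start and at the end the two drawn molecules make up a single complex. As drawn, C3-H4 and O1-H6 form, and Ir4-H4 and N6-H6 break.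

The forecaster had the drawing, the kind of step, the method and a note on the starting form, but no number. The forecaster took H4 to travel to C3 while H6 went to O1, in one concerted but uneven passage through a cyclic, outer-sphere arrangement, with the hydride leading and the proton following late. It judged the electron-rich methylated ring to make the hydride strongly donating, and the mesyl group on N2 to make the proton on N6 more acidic and to help stabilise the unsaturated metal product. It saw an unusually electrophilic ketone, with C3 in a strained sugar ring between inductively withdrawing neighbours, which argued for a reduced barrier and an early saddle point. It reasoned that the pivaloyl-bearing side arm and the rigid bicycle, pressing against the methylated ring, kept that barrier from vanishing. For the end it weighed the cost of losing the metal hydride against the new carbon-hydrogen and oxygen-hydrogen bonds, the released carbonyl strain and a retained hydrogen bond from O1-H6 to nitrogen, and settled on a slightly uphill result. At the transition state it pictured C3-H4 still long and Ir4-H4 only a little stretched.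

The calculation gives the following lengths. Ir4-H4 is 1.59 Å in the starting form and 1.96 Å at the top of the barrier, and C3-H4 is 1.19 Å at the top of the barrier and 1.10 Å in the final form. On Ir4-H4 at the saddle point the forecaster said 1.71 Å, which is 0.25 Å too short, and the guess for C3-H4 at the saddle, 1.55 Å, proved 0.36 Å too long. N6-H6 moves from 1.02 Å in the starting form to 1.15 Å at the top of the barrier, and in the final form O1-H6 measures 0.98 Å. The saddle-point length of O1-H6 is left out, as the method fixes it less well. At the saddle point the hydride lies nearer to carbon than to the metal but still bridges both, and the proton is on the move. O1-C3 measures 1.33 Å at the top of the barrier, against 1.21 Å in the starting form and 1.41 Å in the final form. Ir4-N6 comes to 2.10 Å at the top of the barrier, against 2.14 Å in the starting form and 1.98 Å in the final form, and Ir4-N2 measures 2.06 Å at the top of the barrier, against 2.12 Å in the starting form and 2.01 Å in the final form. At the top of the barrier the angle Ir4-H4-C3 comes to 149°, and at the top of the barrier the angle N6-H6-O1 comes to 165°. OrbMol v2 was fitted to ωB97M-V/def2-TZVPD, and a small network taught at that level on similar steps corrected its electronic energies. Electronic energies hold no zero-point energy, and a hydrogen moves in this step. Counting starts at the first minimum, in gas-phase electronic energy. The step demands a climb of 14.8 kcal/mol to the saddle point. The barrier starts from one conformer and arrangement of the partners, and a lower one is not ruled out. For the barrier the guess was 8.0 kcal/mol, 6.8 kcal/mol too low. The second minimum sits 1.7 kcal/mol above the first, and for end minus start the guess was 2.0 kcal/mol, 0.3 kcal/mol too high. The profile also holds a return barrier of 13.1 kcal/mol.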